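The forecaster thought first of the overall change: `CCOC(=O)/[CH:4]=[CH:9]/[CH2:1][O:8][C:7](C(F)(F)F)=[NH:2]>>CCOC(=O)[C@@H:4]([CH:9]=[CH2:1])[NH:2][C:7](C(F)(F)F)=[O:8]`.

As drawn, from left to right, this step is a [3,3]-sigmatropic rearrangement of an allylic imidate to an amide (the Overman type).

What has to be known before any number is what the drawing itself commits to. N2 is double-bonded to C7, and C7 also carries the trifluoromethyl group and O8. O8 is joined to C1, C1 is bonded to C9, and C9 is double-bonded to C4, which bears the ester group. N2-C4 forms and O8-C1 breaks. C7-O8 rises to a double bond while N2-C7 drops to a single bond. C1-C9 rises to a double bond while C9-C4 drops to a single bond.

What can be argued from structures alone? The forecaster reasoned that the step should be strongly downhill, since the new carbon-oxygen double bond should be worth much more than the old carbon-nitrogen double bond. The forecaster argued that the trifluoromethyl group should leave C7 electron-poor and weaken O8-C1. The ester group was mistakenly thought to make C4 an acceptor that would welcome N2, though a conjugated ester makes the far carbon, C9, the electrophilic one. The forecaster pictured a transition state with some ionic character and expected these same groups to stabilise it. The forecaster concluded that these features should lower the barrier and named one figure for it. The forecaster reasoned that so downhill a step should have an early transition state. It expected O8-C1 to be stretched only moderately there and N2-C4 to stay long. The forecaster guessed one length for each of these two bonds.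

Each of these claims needs its own test, and energies need a convention. Before any energy is weighed, one thing must be fixed: what follows is electronic energy at ωB97M-V/def2-TZVP on geometries from B3LYP-D3(BJ)/def2-SVP in the gas phase, with each barrier counted from the minimum at the reactant end of the path, wherever nothing else is named.

How much energy separates the two ends of the path? The calculation has a reaction energy of -12.6 kcal/mol at ωB97M-V/def2-TZVP//B3LYP-D3(BJ)/def2-SVP in the gas phase, in electronic energy, between the minima at the two ends of the path.

Could a surrounding medium move the climb? At B3LYP-D3(BJ)/def2-SVP, in electronic energy, the SMD (solvation model based on density) continuum model of acetonitrile in place of the gas phase lowers the barrier, counted from the reactant at its lowest located minimum, by 2.0 kcal/mol. At B3LYP-D3(BJ)/def2-SVP, in electronic energy, the SMD (solvation model based on density) continuum model of toluene in place of the gas phase moves the barrier, counted from the reactant at its lowest located minimum, by 0.8 kcal/mol: the two values count as about the same.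

How high is the climb itself, and does one functional decide the answer? On the geometries optimised at B3LYP-D3(BJ)/def2-SVP, the saddle point's and those of the minima on both sides, the barrier in electronic energy above the minimum at the reactant end of the path in the gas phase comes to 32.7 kcal/mol at B3LYP-D3(BJ)/def2-SVP, 39.7 kcal/mol at M06-2X/6-311+G(d,p), 40.9 kcal/mol at M06-2X/def2-TZVP, 36.4 kcal/mol at PBE0-D3(BJ)/def2-TZVP and 38.6 kcal/mol at ωB97M-V/def2-TZVP. The blind forecast of 26.0 kcal/mol for the barrier in electronic energy above the minimum at the reactant end of the path at ωB97M-V/def2-TZVP//B3LYP-D3(BJ)/def2-SVP in the gas phase was 12.6 kcal/mol too low.

Next comes the geometry of the crossing point. The optimised structure is a saddle point with a single imaginary frequency of 401i cm-1, and its reacting atoms form a ring of six atoms in a chair.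

Where does the breaking bond stand? The two relevant structures have O8-C1 at 1.44 Å at the reactant end of the path and O8-C1 at 2.03 Å at the transition state. The forecast of 1.95 Å for O8-C1 was 0.08 Å too short, which counts as a hit.

The forming bond needs the same check, this time from the other end. Computed values are N2-C4 at 1.46 Å at the product end of the path and N2-C4 at 2.19 Å at the transition state. The forecast of 2.20 Å for N2-C4 was 0.01 Å too long, which counts as a hit.

Distances need a second measure beside them: by bond order is meant the Wiberg bond order in the IAO basis, by charge the IAO charge, at B3LYP-D3(BJ)/def2-SVP.

What does the saddle point hold of the two bonds in question? It shows a bond order of 0.30 for N2-C4 at the transition state and a bond order of 0.34 for O8-C1. Around C7 the calculation has a bond order of 1.42 for C7-O8 and a bond order of 1.52 for N2-C7. Around C9 it has a bond order of 1.44 for C1-C9 and a bond order of 1.46 for C9-C4.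

And the atoms that carry the new and old bonds? The oxygen appears as O8 with a charge of -0.32 e at the reactant end of the path and O8 with a charge of -0.42 e at the transition state. The nitrogen appears as N2 with a charge of -0.47 e at the reactant end of the path and N2 with a charge of -0.44 e at the transition state.

What moves as the system crosses the saddle point? N2-C4 makes up 44% of the stretching of the two forming and breaking bonds in the imaginary mode, while O8-C1 makes up 56% of the stretching of the two forming and breaking bonds in the imaginary mode.

How far has each bond come by then? N2-C4 stands at 31% of its change in bond order at the transition state, and O8-C1 stands at 62% of its change in bond order. At the transition state, N2-C4 is less advanced than O8-C1.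

Does the path break into parts? Along the path O8-C1 changes before N2-C4, and along the path the bonds change in one stage.

Where does this place the saddle point on the path as a whole? On average the two forming and breaking bonds stand at 46% of their change in bond order at the transition state. The blind forecast that the transition state would be early does not hold: this is a central transition state.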